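`C1CC1[N+:6](=[CH2:2])[O-:9].Clc1cccc([C:4]#[N:5])c1`

Bonds to make: C2-N5 and O9-C4, in `C1CC1[N+:6](=[CH2:2])[O-:9].Clc1cccc([C:4]#[N:5])c1>>Clc1cccc([C:4]2=[N:5][CH2:2][N:6](C3CC3)[O:9]2)c1`. The step drawn here, read from left to right, is a 1,3-dipolar cycloaddition of a nitrone to a cyano group.

Left side, one partner: the nitrone `[CH2:2]=[N+:6]([O-:9])C1CC1`. Its two end atoms are C2, a methylene carbon with two hydrogens, and O9, which carries the formal negative charge. The formal positive charge stands on the central atom N6, and N6 also bears a cyclopropyl group. Other partner: `[N:5]#[C:4]c1cccc(Cl)c1`, a benzene ring with a chlorine atom and a cyano group meta to each other. C4 is the cyano carbon, attached to that ring, and N5 is the cyano nitrogen, the terminal atom of the group.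

Right side: a single molecule, `Clc1cccc([C:4]2=[N:5][CH2:2][N:6](C3CC3)[O:9]2)c1`. The new bond C2-N5 ties the methylene carbon to the former cyano nitrogen. The new bond O9-C4 ties the nitrone oxygen to the former cyano carbon. Nothing is cut outright as drawn. C2-N6 drops to a single bond, and N5-C4 goes from a triple to a double bond. The nitrone supplies C2, N6 and O9, and the cyano group supplies C4 and N5. The ring they make has five members: two carbons, two nitrogens and one oxygen. C4 now has the chlorophenyl ring as its substituent, and N6 is a neutral amine-type nitrogen. The product carries no formal charges.

In this class two molecules become one; energies, geometries and harmonic frequencies alike come from B3LYP-D3(BJ)/def2-SVP, gas phase; both reaction energies are differences between the separate, relaxed molecules of the two sides, product side less reactant side. The correction of this step is +3.5 kcal/mol: its reaction energy is -29.3 kcal/mol in electronic energy and -25.8 kcal/mol with zero-point energy. Every vibration keeps some energy even at absolute zero, its zero-point energy; two molecules end as one, so free motion has turned into further vibrations, and the product side holds more zero-point energy. Taking every class together, over 22,029 computed steps in which two molecules become one, none larger than 28 non-hydrogen atoms, the median of the corrections is +4.5 kcal/mol and four in five fall between +3.4 kcal/mol and +5.6 kcal/mol; for a similar step of a class not counted here: add 4.5 kcal/mol to its electronic reaction energy; margin 1.1 kcal/mol. That margin comes from the classes counted, most of them cycloadditions, and holds less often outside them. +3.6 kcal/mol is the median correction of 67 counted steps of this one class; four in five of them lie from +3.3 kcal/mol to +3.8 kcal/mol; the step told here stands inside that range. The class's rule gives a further step's reaction energy with zero-point energy as its electronic reaction energy plus 3.6 kcal/mol, give or take 0.3 kcal/mol, as far as that range reaches from the median; the two margins come from how far the corrections scatter; the error of the level itself is in neither. On this step the coarser rule gives -24.8 kcal/mol against -25.8 kcal/mol computed: 1.0 kcal/mol apart, inside the coarser rule's margin of 1.1 kcal/mol. With the class known, -29.3 kcal/mol plus 3.6 kcal/mol comes to -25.7 kcal/mol, which leaves 0.1 kcal/mol to the computed -25.8 kcal/mol, inside the class's margin of 0.3 kcal/mol; here the class's rule comes nearer.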